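`[CH:8]#[N+:1][O-:4].C[C:6]1=[CH:9]CCCC1=O>>C[C@:6]12C(=O)CCC[C@H:9]1[O:4][N:1]=[CH:8]2`

`[CH:8]#[N+:1][O-:4].O=C1CCC[CH:9]=[C:6]1F>>O=C1CCC[C@H:9]2[O:4][N:1]=[CH:8][C@@:6]12F`

Read from left to right, both reactions drawn here are of one class: each is a 1,3-dipolar cycloaddition of a nitrile oxide to an alkene.

The two reactions as drawn differ at one position, the group on C6: a methyl group in the methyl member, a fluorine atom in the fluoro member. That group sits directly on an atom that gains a bond. The nitrile oxide is identical in both members: a chain of C8, N1 and O4 in which C8 carries one hydrogen, N1 a formal positive charge and O4 a formal negative charge. The alkene in each member is a cyclohexenone, a six-membered ring ketone. Its double bond C6-C9 stands next to the carbonyl carbon: C6 is bonded to that carbon, and C9 carries one hydrogen. Two bonds form in each member, C8-C6 and O4-C9, in the same step. C6-C9 drops to a single bond, and C8-N1, drawn triple in the nitrile oxide, is drawn double in the product. Neither member breaks a bond as drawn. Each product is bicyclic: a new ring of five atoms, C6, C8, N1, O4 and C9, is fused to the six-membered ketone ring along C6-C9.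

The numbers compared are electronic energies at B3LYP-D3(BJ)/def2-SVP; a barrier means, for both members, the height above the separated molecules; each structure is the one optimised in the gas phase, and the solvent model is laid on it by a single point; at 1.0 kcal/mol or less a gap counts as too close to call.

The methyl member's barrier stands at 9.5 kcal/mol and the fluoro member's at 10.7 kcal/mol in the gas phase; the gap is 1.2 kcal/mol, and the lower barrier is the methyl member's.

In a conductor-like polarizable continuum model of acetonitrile the barrier is 11.8 kcal/mol for the methyl member and 13.1 kcal/mol for the fluoro member: the two lie 1.3 kcal/mol apart, and the methyl member has the lower barrier.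

Set against the gas phase, the conductor-like model of acetonitrile moves the methyl member's barrier by +2.3 kcal/mol and the fluoro member's by +2.4 kcal/mol; the fluoro member's barrier less the methyl member's makes a gap of +1.2 kcal/mol before the change and of +1.3 kcal/mol after, a move of 0.1 kcal/mol.

Among 781 counted pairs that 884 reactions of the class form, the sizes of the moves have these medians: 1.6 kcal/mol for a barrier, 0.3 kcal/mol for a gap; for eight of ten gaps the move is 0.7 kcal/mol or less; 445 of the pairs have a gap that is called in the gas phase: in the conductor-like model of acetonitrile the order is kept in 388 of these, turned round in 1 and too close to call in 56; this pair is among those counted.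

With a further pair of the class in view, the estimate of the gap in the conductor-like model of acetonitrile is the gap in the gas phase, to within 0.7 kcal/mol in eight cases of ten; a single barrier is another matter: its median move, 1.6 kcal/mol, is at least twice the gap's, 0.3 kcal/mol; how true the continuum model is lies outside these numbers.

This pair's gap moves by 0.1 kcal/mol, within the 0.7 kcal/mol that eight of ten keep; the order of the two holds, with the methyl member the lower in the gas phase as in the conductor-like model of acetonitrile.

How often such an estimate holds was counted on some computed cases of the class; for further cases it may hold less often.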